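Every bond stays in place on both sides of this step, and one drawing serves for both ends: `[NH:3]([c:1]1[cH:6]cccc1C(F)(F)F)[C:2](=[O:5])[C@H]1N(CCc2c1cccc2)C(c1ccc(Cl)cc1)=O` The tetrahydroisoquinoline ring and its chlorobenzoyl group keep their places throughout. I look for what moves. It is C2-N3, between the carbonyl carbon and the nitrogen that carries H3 and the aryl ring. The step is a turn around the carbon-nitrogen bond in an N-aryl amide. The ring carbon beside C1 bears a trifluoromethyl group, and C6 on the other side bears hydrogen. C2 hangs on the ring carbon next to the ring nitrogen. O5 is my reference, and I follow H3 and C1 against it. At the outset H3 stands on the side of O5, and at the finish C1 does. My numbers come from one source. The source of the coordinates and energies is a neural network potential, OrbMol v2. I set those results aside and retell the forecast first.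

The forecaster took the outset for the less usual arrangement of a secondary amide, with the aryl ring pressed beside the crowded ring carbon attached to C2. The finish seemed lower in energy for two reasons: it relieved that clash, and N3-H3 could reach the oxygen of the neighbouring benzoyl amide to form an internal hydrogen bond, which counted fully in the gas phase. The forecaster traced the barrier to the lost overlap between the nitrogen lone pair and the carbonyl as C2-N3 twisted. The aryl group on N3 already competed for that lone pair, and the trifluoromethyl group added inductive pull, which left the partial double bond weaker than in an alkyl amide. The crowded alpha carbon also destabilised the outset, which trimmed the climb further. At the top, the forecaster pictured N3 as pyramidal with conjugation lost, and C2-N3 stretched to a single-bond value.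

Now I open the calculation and take the energies first. Gas-phase electronic energy is meant, counted from the first minimum, save where noted. The path crosses a saddle point 7.4 kcal/mol above the start in electronic energy, and it carries a barrier of 7.2 kcal/mol in free energy at 298 K, Grimme's treatment of low modes. The barrier is that of one initial conformer. I keep that in mind as I read on. Just one of the two paths over the top was computed. Now I turn to the two ends. The second minimum sits 6.2 kcal/mol below the first in electronic energy. In free energy at 298 K the end lies at -5.9 kcal/mol against the start. I also read off a barrier of 13.6 kcal/mol in electronic energy for the way back. Then I hold the forecast against these figures. The forecast of 14.0 kcal/mol for the barrier in electronic energy proved 6.6 kcal/mol too high. For the end minus the start in electronic energy the forecast was -5.0 kcal/mol, 1.2 kcal/mol too high.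

How does the axis itself respond? C2-N3 passes from 1.37 Å at the outset to 1.44 Å at the top and to 1.36 Å at the finish. For the axis at the transition state the forecast came to 1.43 Å, 0.01 Å too short. What does the nitrogen do? At the outset the total of the bond angles around N3 is 359°, at the top about 345°, at the finish 360°. And the carbonyl? C2-O5 reads 1.20 Å at the top, against 1.21 Å at the outset and 1.21 Å at the finish. Where do H3 and C1 stand on the way over? At the top the dihedral angle O5-C2-N3-H3 comes to 64°; it is about 0° at the outset and about 175° at the finish. At the top the dihedral angle O5-C2-N3-C1 comes to -74°; it is about -170° at the outset and about -5° at the finish. At the top H3 and C1 straddle the carbonyl plane and lean toward O5. Does the aryl ring stay still? The group joined through N3-C1 turns as well. The tilt about N3-C1, counted from flat, is about 85° at the outset, about 5° at the top and about 25° at the finish. One last note concerns the source. The potential aims to copy ωB97M-V in def2-TZVPD.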